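Question: how high is the barrier for ring closure between `CC[C:9]#[N+:3][N-:1]C` and `[CH:5]#[C:2]C(F)(F)F`, how long are the two new bonds at the saddle point, and where on the path does that saddle point lie?

The forecaster could see the drawn structures, the list of bonds that change, the level and the medium. It could see no energy, no length and no bond order from the calculation. What the drawings say is this: partner A is `CC[C:9]#[N+:3][N-:1]C`, which bears N1, N3 and C9, and partner B is `[CH:5]#[C:2]C(F)(F)F`, which bears C2 and C5. In partner A, C9 carries the ethyl group and N1 carries the methyl group, with N3 between them. In partner B, C2 carries the trifluoromethyl group and C5 carries a hydrogen. C9-C5 forms and N1-C2 forms, so a five-membered ring closes, and the product is `CCc1cc(C(F)(F)F)n(C)n1`.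

From these drawings the forecaster reasoned toward the position of the saddle point. It reasoned that two pi bonds would be exchanged for two sigma bonds and that the step should release a great deal of free energy. The transition state was therefore expected to be early.

On the lengths, the forecaster argued from the orbitals of the two partners. It thought that the trifluoromethyl group would leave the empty orbital of the alkyne with its larger lobe on C5. It thought that the filled orbital of the other partner would be concentrated on C9. The forecaster concluded that C9-C5 should be the shorter contact at the saddle point, and that N1-C2 should be considerably longer.

On the barrier, the forecaster assumed a reactive three-atom partner and a small frontier gap, which it thought should keep the electronic part low. It expected the cost of holding two partners in place to add to the free energy, even counted from the complex. It also expected the trifluoromethyl group next to N1-C2 to add somewhat to the barrier.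

Now the calculation, beginning with geometry. The reacting atoms form a ring of five atoms at the saddle point, and the optimised structure has C9-C5 measuring 2.40 Å at the transition state. For this carbon-carbon contact, the forecast of 2.15 Å for C9-C5 is 0.25 Å shorter than the calculated value. The other new bond appears with N1-C2 measuring 2.45 Å. The forecast of 2.55 Å for N1-C2 is 0.10 Å longer than the calculated value and counts as a hit. The two contacts are, however, closer in length than the forecaster expected.

How far have the bonds changed at that point? A convention is needed here: bond orders are Wiberg bond orders in the IAO basis, at B3LYP-D3(BJ)/def2-SVP. The computed structure shows a C9-C5 bond order of 0.20 at the transition state and an N1-C2 bond order of 0.16. Expressed as progress, the two forming bonds have made 13% of their change in bond order on average. On where the saddle point lies along the path, the blind forecast that the transition state would be early holds: the transition state is early.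

The energies come next, and their convention is stated once: the level is ωB97M-V/def2-TZVP//B3LYP-D3(BJ)/def2-SVP in the gas phase and the energies are given in free energy (low modes after Grimme, 1 M), unless something else is named; a barrier is counted from the complex of the two partners. The end of the path is reached with a reaction energy of -107.5 kcal/mol in free energy (low modes after Grimme, 1 M) between the minima at the two ends of the path at ωB97M-V/def2-TZVP//B3LYP-D3(BJ)/def2-SVP in the gas phase. With the geometry-level functional, the same saddle point has a barrier in free energy (low modes after Grimme, 1 M) above the complex of the two partners at B3LYP-D3(BJ)/def2-SVP in the gas phase that comes to 5.8 kcal/mol. The climb from the complex of partner A and partner B is a barrier in free energy (low modes after Grimme, 1 M) above the complex of the two partners at ωB97M-V/def2-TZVP//B3LYP-D3(BJ)/def2-SVP in the gas phase that comes to 7.5 kcal/mol. Set against this number, the blind forecast of 18.0 kcal/mol for the barrier in free energy (low modes after Grimme, 1 M) above the complex of the two partners at ωB97M-V/def2-TZVP//B3LYP-D3(BJ)/def2-SVP in the gas phase lies 10.5 kcal/mol over the calculated value.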